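In `FC(F)(F)[C:8]([CH:7]=[CH2:6])=[CH2:1].c1ccc([N:4]=[O:2])cc1>>FC(F)(F)[C:8]1=[CH:7][CH2:6][N:4](c2ccccc2)[O:2][CH2:1]1`, the trifluoromethyl group stands on C8, next to the reacting methylene end C1, while the other reacting methylene end, C6, has C7 as its neighbour, and C7 carries only hydrogen. In the other molecule the phenyl ring stands on N4, and O2 is bonded to N4 alone.

As drawn, from left to right, this step is a hetero-Diels-Alder reaction of a diene with a heterodienophile.

Two bonds form: C6-N4 and C1-O2. So a six-membered ring closes. C7-C8 rises to a double bond, while C6-C7, C8-C1 and N4-O2 each drop to a single bond. The saddle point between the two ends is the endo one, with the reacting atoms in a ring of six.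

One saddle point, then, but how many barriers? Before any figure is accepted, two things have to be known: which kind of energy it is, and from which zero it is counted.

Unless something else is named, an energy here is an electronic energy at ωB97M-V/def2-TZVP on geometries from B3LYP-D3(BJ)/def2-SVP in the gas phase and a barrier is counted from the separated molecules. On that footing the calculation gives a barrier that comes to 11.7 kcal/mol above the separated molecules, in electronic energy at ωB97M-V/def2-TZVP//B3LYP-D3(BJ)/def2-SVP in the gas phase.

What becomes of that figure once zero-point energy enters? The step then shows a barrier that comes to 13.3 kcal/mol above the separated molecules, in electronic energy with zero-point energy at ωB97M-V/def2-TZVP//B3LYP-D3(BJ)/def2-SVP in the gas phase. And in enthalpy? The same saddle point has a barrier that comes to 12.7 kcal/mol above the separated molecules, in enthalpy at ωB97M-V/def2-TZVP//B3LYP-D3(BJ)/def2-SVP in the gas phase.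

The next question is free energy, taken harmonically. Here the step carries a barrier that comes to 26.0 kcal/mol above the separated molecules, in free energy (harmonic, 1 atm) at ωB97M-V/def2-TZVP//B3LYP-D3(BJ)/def2-SVP in the gas phase.

That figure treats every vibration as harmonic, the softest included. The treatment of low modes after Grimme gives each vibration an entropy between that of a harmonic oscillator and that of a free rotor, closer to the rotor the softer the vibration, while zero-point energy and enthalpy stay harmonic. So treated, the step comes with a barrier that comes to 27.4 kcal/mol above the separated molecules, in free energy (low modes after Grimme, 1 atm) at ωB97M-V/def2-TZVP//B3LYP-D3(BJ)/def2-SVP in the gas phase.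

One more choice is still open in these free energies: the standard state. Taking the concentration standard, the harmonic treatment gives a barrier that comes to 24.1 kcal/mol above the separated molecules, in free energy (harmonic, 1 M) at ωB97M-V/def2-TZVP//B3LYP-D3(BJ)/def2-SVP in the gas phase. The treatment of low modes on that standard brings a barrier that comes to 25.5 kcal/mol above the separated molecules, in free energy (low modes after Grimme, 1 M) at ωB97M-V/def2-TZVP//B3LYP-D3(BJ)/def2-SVP in the gas phase.

All of these count from the separated molecules. The two molecules also form a complex at the reactant end of the path, so what does the count look like from there? From that complex the calculation finds a barrier that comes to 16.4 kcal/mol above the complex of the two partners, in electronic energy at ωB97M-V/def2-TZVP//B3LYP-D3(BJ)/def2-SVP in the gas phase. On the same zero, the treatment of low modes brings a barrier that comes to 18.4 kcal/mol above the complex of the two partners, in free energy (low modes after Grimme, 1 atm) at ωB97M-V/def2-TZVP//B3LYP-D3(BJ)/def2-SVP in the gas phase.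

How far apart do the two zeros lie? Counted from the complex of the two partners the barrier in electronic energy at B3LYP-D3(BJ)/def2-SVP in the gas phase is 7.1 kcal/mol higher than counted from the separated molecules. The depth of the complex is no sharp number here: in a double-zeta basis close partners borrow each other's basis functions, and that lowers both the complex and the transition state by a few kcal/mol against the separated molecules.

Where does the step lead? The path has a reaction energy of -29.1 kcal/mol between the minima at the two ends of the path, in electronic energy at B3LYP-D3(BJ)/def2-SVP in the gas phase. The step shows a reaction energy of -30.0 kcal/mol between the minima at the two ends of the path, in electronic energy at ωB97M-V/def2-TZVP//B3LYP-D3(BJ)/def2-SVP in the gas phase.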